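`CC(C)O[C:9](=[O:6])[CH:2]=[C:4]=[O:7].FC[CH:5]=[O:1]`

O6-C5 and C4-O1 are the bonds that have to be made in `CC(C)O[C:9](=[O:6])[CH:2]=[C:4]=[O:7].FC[CH:5]=[O:1]>>CC(C)O[C:9]1=[CH:2][C:4](=[O:7])[O:1][C@H:5](CF)[O:6]1`.

As drawn, from left to right, this step is a [4+2] cycloaddition of an alpha-oxoketene with a carbonyl compound to a 1,3-dioxin-4-one.

What is the ketene? `CC(C)O[C:9](=[O:6])[CH:2]=[C:4]=[O:7]` is an isopropyl ester. C9 carries the isopropoxy group, is double-bonded to O6 and is single-bonded to C2. C2 bears one hydrogen and is double-bonded to C4, the ketene carbon, whose oxygen is O7.

What is the aldehyde? `[O:1]=[CH:5]CF` is fluoroacetaldehyde: C5 carries one hydrogen and the fluoromethyl group and is double-bonded to O1.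

What stands on the product side? One molecule, `CC(C)OC1=CC(=O)O[C@H](CF)O1`, with a ring of six atoms.

Is any pair of bonded atoms parted? None is; the drawn change lies in the bonds between them. C5-O1 drops to a single bond, O6-C9 drops to a single bond, and C2-C4 drops to a single bond. C9-C2 rises to a double bond.

What does C5 become? It is bonded to both ring oxygens, O1 and O6, and it is the stereocentre of the product, drawn with a defined configuration.

The comparison is of electronic energies in the gas phase; only the level of the energy changes: the geometries are those of B3LYP-D3(BJ)/def2-SVP; a reaction energy is the difference between the separate, relaxed molecules of the two sides. This step's reaction energy is -17.0 kcal/mol at B3LYP/def2-SVP and -23.2 kcal/mol at B3LYP-D3(BJ)/def2-SVP: a shift of -6.2 kcal/mol. In this class, with 473 steps counted, the median shift is -6.1 kcal/mol and eight of ten fall between -7.6 kcal/mol and -4.3 kcal/mol; this step, one of those counted, lies inside that span. Given a further step of the class, the reaction energy at B3LYP-D3(BJ)/def2-SVP is estimated as the one at B3LYP/def2-SVP less 6.1 kcal/mol, allowing 1.8 kcal/mol, that span's farthest reach from its median; what the margin covers is the shift's spread among the counted steps, not the error of either level. For this step the rule yields -17.0 kcal/mol less 6.1 kcal/mol, that is -23.1 kcal/mol; at B3LYP-D3(BJ)/def2-SVP the calculation gives -23.2 kcal/mol; the difference, 0.1 kcal/mol, is inside the margin.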